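Student: When the thiolate `CC[S-]` meets the bromide `COCCBr`, what happens at the carbon between sulfur and bromine, and how high is the barrier?

Let us begin with what the drawings tell us. The whole reaction is `CC[S-:5].COC[CH2:4][Br:2]>>CC[S:5][CH2:4]COC.[Br-:2]`. S5 carries the formal negative charge and is bonded to one carbon only, the methylene end of an ethyl group. C4 is a methylene carbon: it holds two hydrogens, the bromine Br2, and a neighbouring methylene carbon that in turn is bonded to the oxygen of a methoxy group. The ether oxygen is therefore two bonds away from C4 and is not itself among the reacting atoms. In the products, `CC[S:5][CH2:4]COC` and `[Br-:2]`, sulfur is joined to C4 and the negative charge is drawn on bromine. Two bonds change: S5-C4 forms, and C4-Br2 breaks.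

That leaves several things open, and I will put them as questions. Does the path pass through one stage or several? Where on the path does the transition state lie? How high is it? And what do the two changing bonds look like at the top and on the product side?

To talk about bonds in transit we need a yardstick: the bond orders are of Wiberg's kind, in the IAO basis and the charges are IAO charges. We also need a convention for the energies: unless something else is named, an energy here is an electronic energy at B3LYP-D3(BJ)/ma-def2-SVP (with p functions on hydrogen) in a conductor-like polarizable continuum model of acetonitrile, and a barrier is counted from the complex of the two partners; the geometries were optimised in that medium too.

On the question of shape, the path has a single stage. There is then just one summit to find, and the calculation places it as follows: the transition state lies at 37% of the stretch of the path in which the bonds change. Seen another way, judged by how far the bond changes have come, the transition state is early.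

Now look at C4 at that summit, with sulfur on one side and bromine on the other. In the optimised structure, at 37% of the stretch of the path in which the bonds change the electronic energy at B3LYP-D3(BJ)/ma-def2-SVP (with p functions on hydrogen) in a conductor-like polarizable continuum model of acetonitrile is 9.9 kcal/mol above the complex of the two partners, with S5-C4 at 2.72 Å (bond order 0.33), C4-Br2 at 2.39 Å (0.54).

You can also ask of each bond by itself where its change reaches the midpoint. For the sulfur side, S5-C4 is half changed at 50% of the stretch of the path in which the bonds change. For the bromine side, C4-Br2 is half changed at 41% of that stretch.

Next, move past the summit toward the products and look at the same two distances and bond orders again, and at where the energy stands relative to the starting complex. There, at 77% of the stretch of the path in which the bonds change the electronic energy at B3LYP-D3(BJ)/ma-def2-SVP (with p functions on hydrogen) in a conductor-like polarizable continuum model of acetonitrile is 3.3 kcal/mol below the complex of the two partners, with S5-C4 at 2.30 Å (bond order 0.80), C4-Br2 at 2.76 Å (0.12).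

That brings us to your question on the height. Along the path just followed, the climb is a barrier in electronic energy above the complex of the two partners at B3LYP-D3(BJ)/ma-def2-SVP (with p functions on hydrogen) in a conductor-like polarizable continuum model of acetonitrile that comes to 9.9 kcal/mol. A second energy evaluation on the same geometries yields a barrier in electronic energy above the complex of the two partners at ωB97M-V/def2-TZVP//B3LYP-D3(BJ)/ma-def2-SVP (with p functions on hydrogen) in a conductor-like polarizable continuum model of acetonitrile that comes to 14.1 kcal/mol.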